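In `N[C:9](N)=[N:6][CH:3]=O>>N[CH:9](N)[N:6]=[C:3]=O`, C9-H3 forms. In the same step C3-H3 breaks. Steps of two public data sets, computed anew, with the same pattern of forming, breaking and order-changing bonds between the same elements make up its class. The step has one neutral molecule on each side, and both molecules hold the same atoms. The reactant `N[C:9](N)=[N:6][CH:3]=O` is a guanidine whose imine nitrogen N6 carries a formyl group. C9 is the guanidine carbon: it bears two amino groups and is joined to N6 by a double bond. N6 bears no hydrogen, and its other bond, a single one, runs to C3. C3 is the formyl carbon, with a doubly bonded oxygen and H3 as its two further neighbours. H3 is the one hydrogen on a carbon atom in the reactant; the other four hydrogens sit on the two amino groups. C3 and C9 share N6 as a neighbour and have no bond to each other. H3 therefore has to pass from C3 to C9 across N6, and at the saddle point the reacting atoms H3, C3, N6 and C9 form a ring of four atoms. In the same step C3-N6 rises to a double bond and C9-N6 drops to a single bond. The two amino groups and the oxygen keep their bonds as drawn. The product `N[CH:9](N)[N:6]=[C:3]=O` is an isocyanate, with C3 standing between two double bonds, one to N6 and one to oxygen, and with C9 bearing the former H3, N6 and the two amino groups on four single bonds. Both barriers are electronic energies in the gas phase, counted from the minimum at the reactant end of the path, on geometries from B3LYP-D3(BJ)/def2-SVP. The barrier of this step: 55.3 kcal/mol at B3LYP/def2-SVP; 54.8 kcal/mol at B3LYP-D3(BJ)/def2-SVP; the move, -0.5 kcal/mol. The 44 steps of its class computed alike show -0.2 kcal/mol in the median for that change, eight of ten between -0.9 kcal/mol and 0.0 kcal/mol: this step lies inside that span. A small median move, -0.2 kcal/mol: what counts on a next step of this class computed alike is the allowance, 0.7 kcal/mol around the barrier at B3LYP/def2-SVP with the median added: it held in eight of ten or more of these steps. On this step itself 55.3 kcal/mol with the median added gives 55.1 kcal/mol, 0.3 kcal/mol from the 54.8 kcal/mol at B3LYP-D3(BJ)/def2-SVP: within that allowance; with nothing added the two barriers lie 0.5 kcal/mol apart; this step is one of the 44 steps counted.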